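Note to self: start with the groups at the reacting atoms, straight off the drawing: `O=C(C(F)(F)F)[C:3](/[CH:4]=[CH:5]/COC[CH:2]=[CH2:9])=[CH2:1]>>O=C(C(F)(F)F)[C:3]1=[CH:4][C@@H:5]2COC[C@H:2]2[CH2:9][CH2:1]1`. C3 carries a trifluoroacetyl group, its ketone carbon bonded directly to C3. C1 is a methylene end next to C3. C5 carries a methylene group that leads through an ether oxygen and a second methylene group to C2, and C9 is the methylene end of the alkene at C2.

The step drawn here, read from left to right, is an intramolecular Diels-Alder reaction.

The reactant is one open-chain molecule: a trifluoromethyl ketone with a conjugated diene running C1, C3, C4, C5, and the C2-C9 alkene at the other end of the ether tether. Across the C5-C4 double bond, C3 and the tether are drawn on opposite sides. The product is also one molecule, an isomer of the reactant, and it is bicyclic. Two bonds are new on the product side: C5-C2 and C1-C9. No connection between atoms is gone. C2-C9 drops to a single bond, C3-C1 drops to a single bond, C5-C4 drops to a single bond, and C4-C3 rises to a double bond. C1, C3, C4, C5, C2 and C9 make up a six-membered carbocycle. The oxygen, its two methylene neighbours, C5 and C2 make up a five-membered cyclic ether, fused to the carbocycle at C5-C2. The trifluoroacetyl group now stands on a ring alkene carbon. C5 and C2 are drawn as stereocentres, each with a defined configuration.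

The level is B3LYP-D3(BJ)/def2-SVP in the gas phase, for geometries and harmonic frequencies too; a reaction energy here is the product side's energy less the reactant side's, taken between the reactant and the product, each at its lowest located minimum; in this class one molecule becomes another. This step's reaction energy is -38.8 kcal/mol in electronic energy and -34.5 kcal/mol with zero-point energy: a correction of +4.3 kcal/mol. Zero-point energy is what vibrations hold even at absolute zero; no molecule is gained or lost here, so the correction reflects stiffer or softer vibrations, not more or fewer of them. Across all classes, over 14,077 computed steps in which one molecule becomes another (none larger than 26 non-hydrogen atoms), the median of the corrections is 0.0 kcal/mol and four in five fall between -0.9 kcal/mol and +1.8 kcal/mol; a step of an unknown class can go by its electronic reaction energy alone, give or take 1.8 kcal/mol. For the 360 steps counted in this class alone the correction has a median of +4.1 kcal/mol and spans +3.6 kcal/mol to +4.6 kcal/mol in four cases of five; this step's own correction lies inside that range. The class's rule gives a further step's reaction energy with zero-point energy as its electronic reaction energy plus 4.1 kcal/mol, give or take 0.5 kcal/mol, that range's farthest reach from its median; both margins are on the correction between the two kinds of energy, neither on the level's own error. On this step the coarser rule adds nothing: -38.8 kcal/mol against -34.5 kcal/mol computed, 4.3 kcal/mol apart, outside the coarser rule's margin of 1.8 kcal/mol. With the class known, -38.8 kcal/mol plus 4.1 kcal/mol comes to -34.7 kcal/mol, which leaves 0.2 kcal/mol to the computed -34.5 kcal/mol, inside the class's margin of 0.5 kcal/mol; of the two the class's rule lands nearer.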